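`CCOC(=O)[C:2]#[N+:5][O-:9].FC(F)(F)[C:3]#[N:7]`

Let us draw the ring on the board: five atoms, C2, N5, O9, C3 and N7, and this is where the bonds change. Here is the reaction as drawn, with those atoms labelled: `CCOC(=O)[C:2]#[N+:5][O-:9].FC(F)(F)[C:3]#[N:7]>>CCOC(=O)[c:2]1[n:5][o:9][c:3](C(F)(F)F)[n:7]1`. The step drawn here, read from left to right, is a 1,3-dipolar cycloaddition of a nitrile oxide to a cyano group.

Take the left side atom by atom. The ethyl ester group hangs on C2, C2 is triple-bonded to N5, and N5 carries O9. N5 has a formal plus charge and O9 a formal minus charge. In the partner, the trifluoromethyl group is attached to C3, and C3 is triple-bonded to N7; this molecule has no formal charges. On the right, the same atoms are closed into one ring that runs C2, N5, O9, C3, N7 and back to C2.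

Two bonds form, C2-N7 and O9-C3. So the carbon end of the left molecule meets the nitrogen of its partner, and the oxygen end meets the carbon. C2-N5 and N7-C3, drawn triple on the left, are ring bonds on the right, and N5-O9 stands in the ring as well. The ester group stays on C2, the trifluoromethyl group stays on C3, the formal charges are gone, and nothing leaves: each atom of the two molecules is still there on the right.

That much the drawing tells us. The rest needs the calculation. For the energies, energies are given in electronic energy at B3LYP-D3(BJ)/def2-SVP in the gas phase and a barrier is counted from the complex of the two partners, unless something else is named. For the bonds, the bond orders are of Wiberg's kind, in the IAO basis. The path has a single stage.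

We go along the path from the reactant end, with our eyes on C2 and N7 and on O9 and C3. 25% of the way along the stretch of the path in which the bonds change, the electronic energy at B3LYP-D3(BJ)/def2-SVP in the gas phase lies 14.0 kcal/mol above the complex of the two partners; C2-N7 measures 2.15 Å (bond order 0.22), O9-C3 measures 2.26 Å (0.17).

Now the saddle point of this path. Where on the stretch does it stand? The transition state lies at 33% of the stretch of the path in which the bonds change. And how high does it stand? The climb comes out as a barrier that comes to 14.5 kcal/mol in electronic energy above the complex of the two partners at B3LYP-D3(BJ)/def2-SVP in the gas phase. Beside it we write a barrier that comes to 16.5 kcal/mol in electronic energy above the complex of the two partners at ωB97M-V/def2-TZVP//B3LYP-D3(BJ)/def2-SVP in the gas phase. How far have the two forming bonds come by this saddle point? Early or late is judged here by the bond orders: on average the two forming bonds have come 22% of their way at the transition state (early under 40%, late over 60%), which makes it early; the place on the way, in per cent of the stretch, is a second measure.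

Now the stretch beyond the saddle point, and again the atoms C2, N7, O9 and C3. 76% of the way along the stretch of the path in which the bonds change, the electronic energy at B3LYP-D3(BJ)/def2-SVP in the gas phase lies 14.7 kcal/mol below the complex of the two partners; C2-N7 measures 1.55 Å (bond order 0.99), O9-C3 measures 1.73 Å (0.74). At 76% of that stretch the path is not yet at its end: the energy there lies 36.3 kcal/mol above the minimum at the product end of the path. The calculation finds a reaction energy that comes to -51.0 kcal/mol in electronic energy between the minima at the two ends of the path at B3LYP-D3(BJ)/def2-SVP in the gas phase.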